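`[CH:7]#[N+:1][O-:4].C[C:5](C)=[N:9]C(F)(F)F`

Five atoms make up the ring in which the bonds change: C7, N1 and O4 from one molecule, C5 and N9 from the other. The reaction as drawn is `[CH:7]#[N+:1][O-:4].C[C:5](C)=[N:9]C(F)(F)F>>C[C:5]1(C)[O:4][N:1]=[CH:7][N:9]1C(F)(F)F`. As drawn, from left to right, this step is a 1,3-dipolar cycloaddition of a nitrile oxide to an imine. In `[CH:7]#[N+:1][O-:4]` a chain runs from C7, which carries the one hydrogen, through N1 to O4. C7 and N1 are joined by a triple bond, N1 bears a formal positive charge and O4 a formal negative charge. In `C[C:5](C)=[N:9]C(F)(F)F` C5 carries two methyl groups and is joined by a double bond to N9, and N9 carries the trifluoromethyl group. Neither reactant holds a ring. Two bonds form: C7-N9 links the carbon of the nitrile oxide to the nitrogen of the imine, and O4-C5 links the oxygen of the nitrile oxide to the carbon of the imine. N9-C5 drops to a single bond, and C7-N1, drawn triple on the left, is drawn double on the right. The product, `C[C:5]1(C)[O:4][N:1]=[CH:7][N:9]1C(F)(F)F`, carries no formal charges. In its ring O4 is bonded to N1 and C5, and C7 is bonded to N1 and N9. C5 passes from three neighbours to four: two methyl carbons, N9 and O4. N9 passes from two neighbours to three: C5, C7 and the carbon of the trifluoromethyl group. O4 passes from one neighbour to two. The hydrogen and the methyl and trifluoromethyl groups stay on the atoms that carry them on the left.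

The level is B3LYP-D3(BJ)/def2-SVP in the gas phase and the energies are given in electronic energy, unless something else is named; a barrier is counted from the complex of the two partners. The bond orders are of Wiberg's kind, in the IAO basis. The path runs in one stage. Where does the transition state lie? The transition state lies at 30% of the stretch of the path in which the bonds change. How far have the bond changes come at that point? Judged by how far the bond changes have come at the transition state, 26% on average (under 40% early, over 60% late), the transition state is early; the per cent of the stretch says where it lies on the way, which is another measure. How high does the saddle point stand? The calculation gives a barrier of 16.7 kcal/mol in electronic energy above the complex of the two partners at B3LYP-D3(BJ)/def2-SVP in the gas phase. Beside it stands a barrier of 18.9 kcal/mol in electronic energy above the complex of the two partners at ωB97M-V/def2-TZVP//B3LYP-D3(BJ)/def2-SVP in the gas phase. How far apart are C7 and N9, and O4 and C5, at the saddle point? 30% into the stretch of the path in which the bonds change, the electronic energy at B3LYP-D3(BJ)/def2-SVP in the gas phase stands at 16.7 kcal/mol above the complex of the two partners; C7-N9 is 2.05 Å long (bond order 0.33), O4-C5 is 2.32 Å long (0.20). Past the saddle point the atoms to look at are again C7, N9, O4 and C5. 74% into the stretch of the path in which the bonds change, the electronic energy at B3LYP-D3(BJ)/def2-SVP in the gas phase stands at 10.7 kcal/mol below the complex of the two partners; C7-N9 is 1.48 Å long (bond order 0.94), O4-C5 is 1.88 Å long (0.61). At 74% of that stretch the path is not yet at its end: the energy there lies 21.5 kcal/mol above the minimum at the product end of the path. The calculation puts the whole step at a reaction energy of -32.2 kcal/mol in electronic energy between the minima at the two ends of the path at B3LYP-D3(BJ)/def2-SVP in the gas phase.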